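Which groups sit on or next to the reacting atoms of `CCC(=O)[C:3]1=[C:10](C(=O)OC)[C:2](=[O:4])[C:6](=[O:9])[N:5]1C>>CCC(=O)/[C:3]([C:10](C(=O)OC)=[C:2]=[O:4])=[N:5]\C.[C-:6]#[O+:9]`?

The step drawn here, read from left to right, is a loss of carbon monoxide from a pyrrole-2,3-dione to an imidoylketene.

The reactant is a five-membered ring of four carbons and one nitrogen. N5 carries a methyl group and is bonded to the ring carbons C3 and C6. C3 bears a propanoyl group and is double-bonded to C10, which bears a methyl ester group. C2 and C6 are bonded to each other, and each is a carbonyl carbon: C2, with O4, is a ketone carbon attached to C10, and C6, with O9, is the amide carbonyl carbon on N5.

What leaves the ring? Two bonds break, N5-C6 and C6-C2, and these are the two ring bonds at C6. C6 departs with O9 as carbon monoxide, and C6-O9 rises to a triple bond.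

What do the remaining ring atoms become? They form an open chain. N5-C3 rises to a double bond, which makes N5, with its methyl group, an imine nitrogen on C3. C10-C3 drops to a single bond. C2-C10 rises to a double bond, and C10, C2 and O4 make up the ketene unit.

The structures are the gas-phase ones throughout, and a solvent model is laid on them in single-point calculations; the barriers told here are electronic energies, all at B3LYP-D3(BJ)/def2-SVP; a barrier is counted from the reactant at its lowest located minimum. This step has a barrier of 48.9 kcal/mol in a conductor-like polarizable continuum model of acetonitrile and one of 50.8 kcal/mol in the SMD (solvation model based on density) continuum model of acetonitrile, a shift of +1.9 kcal/mol with the change of model. Across the 245 steps counted in this class, the barrier shifts by a median of +1.6 kcal/mol, in eight of ten steps by +1.3 kcal/mol to +1.9 kcal/mol; this step belongs to those counted and lies at the upper edge of that span. Turning to a further step of this class, the barrier in the conductor-like model of acetonitrile plus 1.6 kcal/mol serves as the estimate of the one in the SMD model of acetonitrile, plus or minus 0.3 kcal/mol (so far does the span reach from its median); the margin speaks of the shift alone and leaves open whether either model is right. This step's barrier by the rule is 48.9 kcal/mol plus 1.6 kcal/mol, which is 50.5 kcal/mol; the calculation in the SMD model of acetonitrile gives 50.8 kcal/mol, so that 0.3 kcal/mol lies between the two, inside the margin; the barrier in the conductor-like model of acetonitrile, left as it is, lies 1.9 kcal/mol from the value computed in the SMD model of acetonitrile.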